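Groups at the reacting atoms, straight off the drawing: `FC(F)[C:7]1=[CH:5][CH:4]=[CH:3][CH2:1][S:9]1>>FC(F)[C:7](/[CH:5]=[CH:4]\[CH:3]=[CH2:1])=[S:9]`. C7 carries the difluoromethyl group, is bonded to S9 and stands double-bonded to C5 in the ring. S9 links C7 to C1, a methylene carbon with two hydrogens, whose other neighbour is C3. As drawn, from left to right, this step is a six-electron ring opening of a 2H-thiopyran, in which the bond from sulfur to the saturated ring carbon breaks, to an open-chain thiocarbonyl compound with a cis middle double bond. The ring as drawn has six members, one of them sulfur, and its second double bond is C3-C4. S9-C1 breaks, and C1 and S9 become the two ends of an open chain. S9-C7 rises to a double bond, the new thiocarbonyl group. C1-C3 rises to a double bond at the methylene end. C4-C5 rises to a double bond. C3-C4 drops to a single bond, and C5-C7 drops to a single bond. Both barriers are electronic energies in the gas phase, counted from the reactant at its lowest located minimum, on geometries from B3LYP-D3(BJ)/def2-SVP. At B3LYP-D3(BJ)/def2-SVP this step's barrier is 25.5 kcal/mol, at ωB97M-V/def2-TZVP 33.1 kcal/mol: a move by +7.6 kcal/mol. Computed alike, 290 steps of its class show a median move of +8.0 kcal/mol; the middle eight tenths reach from +7.2 kcal/mol to +8.5 kcal/mol: this step lies inside that span. On a next step computed alike the B3LYP-D3(BJ)/def2-SVP barrier and the class's median together estimate the barrier that ωB97M-V/def2-TZVP would give, allowance 0.8 kcal/mol: in eight of ten cases or more a counted step stayed within the allowance. By themselves this step's two barriers differ by 7.6 kcal/mol; counting the median in, the sum is 33.5 kcal/mol, the distance 0.4 kcal/mol: within the allowance. This step is itself among the 290 steps counted.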